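At the reactant end of the path nothing has changed yet: the two partners are still the molecules on my drawing. The reaction as drawn is `N[CH:3](N)O.C/[N:6]=[CH:7]/[C-:4]=[NH2+:5]>>C[NH:6]/[CH:7]=[C:4](/[NH2:5])[C:3](N)(N)O`.

On the left, C3 carries two amino groups, a hydroxyl group and the hydrogen H3. The other molecule is a short chain: a methyl group on N6, N6 double-bonded to C7, C7 joined to C4, and C4 double-bonded to N5. C4 has a formal negative charge and N5 a formal positive one. The right side of the drawing carries no formal charge at all. There the methyl group still sits on N6, which now also holds the former H3, and C3 keeps both amino groups and the hydroxyl group while holding on to C4.

So C3-C4 forms, N6-H3 forms and C3-H3 breaks: two bonds form and one breaks, all in the same step. C4-N5 drops to a single bond, N6-C7 drops to a single bond, and C4-C7 rises to a double bond. In the calculation the transition state holds a ring of five of the six named atoms: H3, C3, C4, C7 and N6. C4-N5 lies outside that ring.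

A chemist planning this wants to know two things: where the top of the climb lies on this path, and how high that top is. That takes numbers. The level is B3LYP-D3(BJ)/def2-SVP in the gas phase and the energies are given in electronic energy, unless something else is named; a barrier is counted from the complex of the two partners. Bond orders are Wiberg bond orders in the IAO basis. The path has a single stage.

Watch C3-H3, N6-H3 and C3-C4. At 25% of the stretch of the path in which the bonds change the electronic energy at B3LYP-D3(BJ)/def2-SVP in the gas phase is 29.9 kcal/mol above the complex of the two partners, with C3-C4 at 2.52 Å (bond order 0.06), N6-H3 at 1.77 Å (0.05), C3-H3 at 1.10 Å (0.80).

Where does the transition state lie? The transition state lies at 44% of the stretch of the path in which the bonds change. And how far have the bonds come there? Judged by how far the bond changes have come, the transition state is central.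

How high is that top? The calculation has a barrier of 48.9 kcal/mol in electronic energy above the complex of the two partners at B3LYP-D3(BJ)/def2-SVP in the gas phase. Next to that comes a barrier of 52.3 kcal/mol in electronic energy above the complex of the two partners at ωB97M-V/def2-TZVP//B3LYP-D3(BJ)/def2-SVP in the gas phase.

Where do H3 and the C3-C4 pair stand beyond the transition state? At 50% of the stretch of the path in which the bonds change the electronic energy at B3LYP-D3(BJ)/def2-SVP in the gas phase is 44.3 kcal/mol above the complex of the two partners, with C3-C4 at 2.35 Å (bond order 0.43), N6-H3 at 1.08 Å (0.70), C3-H3 at 1.66 Å (0.16). The point at 50% of that stretch is not the path's end: its energy stands 85.6 kcal/mol above the minimum at the product end of the path. The calculation gives a reaction energy of -41.3 kcal/mol in electronic energy between the minima at the two ends of the path at B3LYP-D3(BJ)/def2-SVP in the gas phase.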